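In the aldehyde `COC(C[CH:8]=[O:1])OC`, the carbonyl carbon C8 carries one hydrogen and a methylene group, and a double bond joins it to the oxygen O1. O1 has no other neighbour. The methylene group links C8 to an acetal carbon, which holds one hydrogen and two methoxy groups, so one carbon separates the acetal centre from the carbonyl carbon. The two oxygens of the acetal are attached to that centre and are not among the reacting atoms. The partner is ammonia borane, `[BH3-:5][NH3+:6]`, a molecule with no carbon at all. Boron B5 and nitrogen N6 are bonded directly to each other, and each of them holds three hydrogens. As drawn, B5 has a formal negative charge and N6 a formal positive charge. Among the hydrogens on nitrogen, H6 is the one that moves; among those on boron, H5 is the one that moves. The labelled reaction is `[BH3-:5][NH3+:6].COC(C[CH:8]=[O:1])OC>>[BH2:5][NH2:6].COC(C[CH2:8][OH:1])OC`. In this step H6-N6 breaks and H6-O1 forms, B5-H5 breaks and H5-C8 forms, and C8-O1 drops to a single bond. The organic product is the alcohol `COC(C[CH2:8][OH:1])OC`. Its C8 is now a methylene carbon that holds the incoming the former H5 beside its original hydrogen, and O1 is a hydroxyl oxygen that holds the former H6. The methylene group of the aldehyde stands unchanged as the central carbon of a chain of three carbons, and the acetal carbon with its two methoxy groups stands unchanged at the far end of that chain. The other product is aminoborane, `[BH2:5][NH2:6]`, in which B5 and N6 each keep two hydrogens and neither atom has a formal charge as drawn.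
A card of this reaction's class is counted over 43 reactions that we have computed ourselves, each with a path that joins its two ends; each is, as drawn, a transfer of two hydrogens from an amine borane to a carbonyl group; all of them pair ammonia borane or an amine borane with an aliphatic aldehyde. A barrier counts from the separated molecules; all energies are electronic, at ωB97M-V/def2-TZVP//B3LYP-D3(BJ)/def2-SVP in the gas phase. On the card the middle eight tenths of the barriers run from 0.8 kcal/mol to 5.4 kcal/mol, around a median of 2.9 kcal/mol. Tried on its own members, each left out in turn, the median of the others misses the calculated barrier by 1.8 kcal/mol on the mean; 65% of these estimates lie within two kcal/mol. This reaction's own estimate, made without it, is 3.2 kcal/mol. Computed for this reaction itself, the barrier is 1.8 kcal/mol. That lies inside the span of the card's middle eight tenths. The estimate came out 1.4 kcal/mol too high, a miss about as large as the card's mean error of 1.8 kcal/mol. At the saddle point, for H6-O1 the card's middle eight tenths run from 1.33 Å to 1.41 Å, the card's estimate is 1.38 Å, the calculated length 1.37 Å; for H5-C8 the card's middle eight tenths run from 1.36 Å to 1.42 Å, the card's estimate is 1.40 Å, the calculated length 1.36 Å; for H6-N6 the card's middle eight tenths run from 1.13 Å to 1.16 Å, the card's estimate is 1.14 Å, the calculated length 1.15 Å; for B5-H5 the card's middle eight tenths run from 1.35 Å to 1.38 Å, the card's estimate is 1.37 Å, the calculated length 1.39 Å. Judged by how far the bond changes have come, the transition state is central.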